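Look at the two structures with me, `N[C:2](N)=[C:6](N)N[CH:9]=O` going to `N[CH:2](N)[C@:6]1(N)N[C:9]1=O`, and put yourself in the place of somebody who has nothing else. The forecaster thought at once of the cramped arrangement that the reacting atoms would have to adopt. You can read the changes off the drawing. H9 sits on the formyl carbon C9 and ends up on C2. C9 is tied to C6, so a three-membered ring of C6, the nitrogen and C9 closes. C2 and C6 are already joined to each other.

What did the forecaster make of the energetics? The forecaster reasoned that the amino groups and the formamide nitrogen would share electron density with the double bond and the carbonyl group. It reasoned that this sharing would be gone in the product, and that the small ring would pinch the angles at the carbonyl carbon. The product was therefore expected to lie high above the reactant. From that the forecaster inferred a late transition state, one that should already look like the product. For the barrier, the forecaster argued that a four-centre shift of hydrogen should cost a great deal when a small ring has to close as well. For the geometry, it expected H9 to be stretched from C2 but clearly bonding, and it expected the new carbon-carbon contact to stand beyond the length of a normal single bond.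

Now to the optimised saddle point, where the reacting atoms form a ring of four. Where is the hydrogen? The geometry shows C2-H9 measuring 1.63 Å at the transition state, and the forecast of 1.45 Å for C2-H9 was 0.18 Å too short. On its other side you find C9-H9 measuring 1.42 Å. And the ring closure? Here the structure has C6-C9 measuring 1.51 Å. The forecast of 2.05 Å for C6-C9 was 0.54 Å too long.

How far has each bond come? A word on terms: by bond order is meant the Wiberg bond order in the IAO basis, by charge the IAO charge, at B3LYP-D3(BJ)/def2-SVP. In the calculation C6-C9 has made 90% of its change in bond order at the transition state, while C2-H9 has made 36% of its change in bond order. For the bond that H9 is leaving, C9-H9 has made 48% of its change in bond order. You also want the overall figure: on average the three forming and breaking bonds stand at 58% of their change in bond order. On the position of the saddle point along the path, the blind forecast that the transition state would be late does not hold: the transition state is central.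

That leaves the height. The convention: barriers are counted from the minimum at the reactant end of the path; unless something else is named they are given in electronic energy, in the gas phase, at ωB97M-V/def2-TZVP//B3LYP-D3(BJ)/def2-SVP. The product end stands at a reaction energy in electronic energy between the minima at the two ends of the path at ωB97M-V/def2-TZVP//B3LYP-D3(BJ)/def2-SVP in the gas phase that comes to 30.4 kcal/mol. How high is the climb? The calculation gives a barrier in electronic energy above the minimum at the reactant end of the path at ωB97M-V/def2-TZVP//B3LYP-D3(BJ)/def2-SVP in the gas phase that comes to 90.4 kcal/mol. Set against this number, the blind forecast of 58.0 kcal/mol for the barrier in electronic energy above the minimum at the reactant end of the path at ωB97M-V/def2-TZVP//B3LYP-D3(BJ)/def2-SVP in the gas phase was 32.4 kcal/mol too low.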